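What happens to the barrier of this ring closure when the trifluoromethyl group on the side chain of the alkyne is swapped for an oxazol-2-yl ring?

Start with the drawings. The first member is `c1ccc([C:4]#[N+:5][CH2-:9])cc1.FC(F)(F)C[C:8]#[CH:6]>>FC(F)(F)C[C:8]1=[CH:6][CH2:9][N:5]=[C:4]1c1ccccc1`, and the second is `c1ccc([C:4]#[N+:5][CH2-:9])cc1.c1coc(C[C:8]#[CH:6])n1>>c1ccc([C:4]2=[N:5][CH2:9][CH:6]=[C:8]2Cc2ncco2)cc1`. In both, C4 of the nitrile ylide carries the phenyl ring and C9 is the methylene end. In the alkyne, C6 carries a hydrogen and C8 carries a methylene. The changed group hangs on that methylene, one atom away from C8 and on neither reacting atom itself. C4-C8 and C9-C6 are the new bonds. The product holds a five-membered ring.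

The forecaster reasoned that the barrier would depend on how low the empty orbital of the alkyne lay. It argued that each group could pull density only through the intervening methylene. The forecaster judged that three fluorines on one carbon would withdraw more strongly than the oxazol-2-yl ring. It expected the trifluoromethyl member to have the lower barrier, and it guessed a value for the gap.

Unless something else is named, barriers are counted from the separated molecules and given in electronic energy, in the gas phase, at ωB97M-V/def2-TZVP//B3LYP-D3(BJ)/def2-SVP. The blind forecast that the trifluoromethyl member would have the lower barrier does not hold: the barrier in electronic energy above the separated molecules at ωB97M-V/def2-TZVP//B3LYP-D3(BJ)/def2-SVP in the gas phase for the trifluoromethyl member, 6.8 kcal/mol, is higher than that for the oxazol-2-yl member, 5.4 kcal/mol. Now the size. The blind forecast of 1.5 kcal/mol for the gap by which the trifluoromethyl member would lie below the other, both barriers taken in electronic energy above the separated molecules at ωB97M-V/def2-TZVP//B3LYP-D3(BJ)/def2-SVP in the gas phase, came out 2.9 kcal/mol too large. Set side by side, the barrier in electronic energy above the separated molecules at ωB97M-V/def2-TZVP//B3LYP-D3(BJ)/def2-SVP in the gas phase of the oxazol-2-yl member lies 1.4 kcal/mol below that of the trifluoromethyl member.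

Next, the transition states. Bond orders are Wiberg bond orders in the IAO basis and charges are IAO charges, at B3LYP-D3(BJ)/def2-SVP. As for the place on the path, the transition state is early in both members. Take the two forming bonds, C4-C8 and C9-C6, in each member. C9-C6 and C4-C8 are about equally far along at the transition state of the trifluoromethyl member, and C9-C6 and C4-C8 are about equally far along at the transition state of the oxazol-2-yl member. Looking across the pair, the two members are about the same in the mean share of their change in bond order that the two forming bonds have made, the charge on C4, the charge on C9, the charge on C8, the charge on C6 and the synchronicity, all at the transition state.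

Then comes the end of the step, where the reaction energy in electronic energy between the separate, relaxed molecules of the two sides at ωB97M-V/def2-TZVP//B3LYP-D3(BJ)/def2-SVP in the gas phase for the trifluoromethyl member, -95.8 kcal/mol, is higher than that for the oxazol-2-yl member, -97.2 kcal/mol. Finally, the barrier in electronic energy above the separated molecules at B3LYP-D3(BJ)/def2-SVP in the gas phase for the trifluoromethyl member, 4.2 kcal/mol, is higher than that for the oxazol-2-yl member, 2.3 kcal/mol.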